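State which bonds change, how they change relative to each other and how high the barrier is in the reaction `COc1ccc([NH2+:9][BH3-:1])cc1.FC[CH:2]=[O:6]>>COc1ccc([NH:9][BH2:1])cc1.FC[CH2:2][OH:6]`.

In `COc1ccc([NH2+:9][BH3-:1])cc1`, N9 carries four groups: the aryl ring, B1, H9 and one further hydrogen. The ring bears a methoxy group at the position para to N9. B1 carries H1 and two further hydrogens, and its only heavy neighbour is N9. In `FC[CH:2]=[O:6]`, C2 carries O6 through a double bond, one hydrogen and a fluoromethyl group, and O6 has no other neighbour. The methoxy group and the fluorine stand apart from the reacting atoms: no bond to either is drawn to change.

Two bonds form and two break. H9-N9 breaks and H9-O6 forms, so H9 passes from N9 to O6. B1-H1 breaks and H1-C2 forms, so H1 passes from B1 to C2. The two hydrogens leave neighbouring atoms, N9 and B1, and arrive at neighbouring atoms, O6 and C2. C2-O6 drops to a single bond, and N9 and B1 stay joined in `BNc1ccc(OC)cc1`. As drawn, from left to right, this step is a transfer of two hydrogens from an amine borane to a carbonyl group.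

What follows is electronic energy at B3LYP-D3(BJ)/def2-SVP in the gas phase, with each barrier counted from the complex of the two partners, wherever nothing else is named. The charges are IAO charges and the bond orders are of Wiberg's kind, in the IAO basis.

Follow H9 and H1 along the path, with the four bonds at these two hydrogens in view. 25% of the way along the stretch of the path in which the bonds change, the electronic energy at B3LYP-D3(BJ)/def2-SVP in the gas phase lies 5.4 kcal/mol above the complex of the two partners; H9-O6 measures 1.61 Å (bond order 0.13), H1-C2 measures 1.68 Å (0.19), H9-N9 measures 1.05 Å (0.76), B1-H1 measures 1.26 Å (0.75).

Where does the transition state lie on this path? The transition state comes at 39% of the stretch of the path in which the bonds change. How high does it stand? The calculation gives a barrier of 6.7 kcal/mol in electronic energy above the complex of the two partners at B3LYP-D3(BJ)/def2-SVP in the gas phase. Beside it stands a barrier of 11.4 kcal/mol in electronic energy above the complex of the two partners at ωB97M-V/def2-TZVP//B3LYP-D3(BJ)/def2-SVP in the gas phase.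

How far have the bond changes come there? Judged by how far the bond changes have come at the transition state, 34% on average (under 40% early, over 60% late), the transition state is early; the per cent of the stretch says where it lies on the way, which is another measure. And at that point, how do the bonds to H1 compare with H9-N9? At the transition state, B1-H1 is further along than H9-N9, and at the transition state, H9-N9 is less advanced than H1-C2.

Do H9-O6 and H9-N9 change together, or one after the other? Along the path H9-O6 and H9-N9 change together. Along the path the bonds change in one stage. And where along the stretch do the bonds to H1 reach the middle of their change? H1-C2 reaches half of its change at 42% of the stretch of the path in which the bonds change, and B1-H1 reaches half of its change at 41% of that stretch.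

Now look again at H9-O6, H1-C2, H9-N9 and B1-H1. 100% of the way along the stretch of the path in which the bonds change, the electronic energy at B3LYP-D3(BJ)/def2-SVP in the gas phase lies 16.1 kcal/mol below the complex of the two partners; H9-O6 measures 0.97 Å (bond order 0.80), H1-C2 measures 1.11 Å (0.90), H9-N9 measures 1.91 Å (0.07), B1-H1 measures 2.11 Å (0.04). The path goes on beyond the point at 100% of that stretch: the energy there is still 7.2 kcal/mol above the minimum at the product end of the path. The step comes with a -23.3 kcal/mol reaction energy in electronic energy between the minima at the two ends of the path at B3LYP-D3(BJ)/def2-SVP in the gas phase.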